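Two bonds have to be made in `[CH:6]#[N+:8][CH2-:9].c1cncc([C:2]#[CH:4])c1>>c1cncc([C:2]2=[CH:4][CH:6]=[N:8][CH2:9]2)c1`: C6-C4 and C9-C2. N8 stays bonded to both C6 and C9, and these two carbons are the ends that reach out to the alkyne. C2 carries the pyridine ring throughout, and C4 keeps its hydrogen. The triple bond C4-C2 ends as a double bond, and so does the triple bond C6-N8. The product holds a new five-membered ring.

As drawn, from left to right, this step is a 1,3-dipolar cycloaddition of a nitrile ylide to an alkyne.

How high is the barrier of this step? In which kind of energy is it quoted, and from which zero is it counted?

The setting, unless another is named: electronic energy, ωB97M-V/def2-TZVP//B3LYP-D3(BJ)/def2-SVP, the gas phase, with a barrier measured from the separated molecules. The calculation gives a barrier that comes to 8.6 kcal/mol above the separated molecules, in electronic energy at ωB97M-V/def2-TZVP//B3LYP-D3(BJ)/def2-SVP in the gas phase.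

What stands beside that number as one kind of energy replaces the next? Zero-point energy brings a barrier that comes to 9.5 kcal/mol above the separated molecules, in electronic energy with zero-point energy at ωB97M-V/def2-TZVP//B3LYP-D3(BJ)/def2-SVP in the gas phase. Enthalpy gives a barrier that comes to 9.1 kcal/mol above the separated molecules, in enthalpy at ωB97M-V/def2-TZVP//B3LYP-D3(BJ)/def2-SVP in the gas phase. Free energy with harmonic vibrations shows a barrier that comes to 20.4 kcal/mol above the separated molecules, in free energy (harmonic, 1 atm) at ωB97M-V/def2-TZVP//B3LYP-D3(BJ)/def2-SVP in the gas phase.

The treatment of low modes after Grimme gives each vibration an entropy between that of a harmonic oscillator and that of a free rotor, closer to the rotor the softer the vibration, while zero-point energy and enthalpy stay harmonic. Treated that way, the step has a barrier that comes to 21.2 kcal/mol above the separated molecules, in free energy (low modes after Grimme, 1 atm) at ωB97M-V/def2-TZVP//B3LYP-D3(BJ)/def2-SVP in the gas phase.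

The standard state is the next thing to change. The harmonic treatment then yields a barrier that comes to 18.5 kcal/mol above the separated molecules, in free energy (harmonic, 1 M) at ωB97M-V/def2-TZVP//B3LYP-D3(BJ)/def2-SVP in the gas phase. The treatment after Grimme yields a barrier that comes to 19.3 kcal/mol above the separated molecules, in free energy (low modes after Grimme, 1 M) at ωB97M-V/def2-TZVP//B3LYP-D3(BJ)/def2-SVP in the gas phase.

All of these count from the separated molecules, which are one possible zero. The complex of the two partners, the minimum at the reactant end of the path, is the other. With the complex as zero, the bare electronic energy shows a barrier that comes to 12.4 kcal/mol above the complex of the two partners, in electronic energy at ωB97M-V/def2-TZVP//B3LYP-D3(BJ)/def2-SVP in the gas phase. From that same complex, the free energy after Grimme comes out as a barrier that comes to 14.8 kcal/mol above the complex of the two partners, in free energy (low modes after Grimme, 1 M) at ωB97M-V/def2-TZVP//B3LYP-D3(BJ)/def2-SVP in the gas phase.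

How far apart do the two zeros lie? Counted from the complex of the two partners the barrier in electronic energy at B3LYP-D3(BJ)/def2-SVP in the gas phase is 4.6 kcal/mol higher than counted from the separated molecules. Keep basis-set superposition in mind: with a double-zeta basis, partners that sit close use each other's basis functions, so the complex and the saddle point both come out a few kcal/mol too low relative to the separated molecules.

Where does the step lead? The step has a reaction energy that comes to -91.9 kcal/mol between the minima at the two ends of the path, in electronic energy at ωB97M-V/def2-TZVP//B3LYP-D3(BJ)/def2-SVP in the gas phase. The path also shows a reaction energy that comes to -88.8 kcal/mol between the minima at the two ends of the path, in electronic energy at B3LYP-D3(BJ)/def2-SVP in the gas phase.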